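Two bonds are what you have to watch in `C=C/[CH:6]=[CH:3]\[CH:1]=[CH:8]/[CH2:2]COC(C)=O>>C=C[CH2:6]/[CH:3]=[CH:1]\[CH:8]=[CH:2]\COC(C)=O`: H2-C2 and H2-C6. H2-C2 breaks and H2-C6 forms, which carries H2 from C2 over to C6. What lies between those two carbons? Walk along the chain and you pass C8, C1 and C3, with single and double bonds taking turns on the way.

Now see what the drawing asks of that chain. C2-C8 rises to a double bond, and C1-C3 rises to a double bond. C8-C1 drops to a single bond, and C3-C6 drops to a single bond. And what hangs on the two ends? C6 carries a vinyl group, and C2 carries a methylene group that holds the ester oxygen. As drawn, both of these stay in place.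

As drawn, from left to right, this step is a [1,5]-sigmatropic hydrogen shift.

The saddle point of this step and the minima on both sides were optimised at B3LYP-D3(BJ)/def2-SVP. The values at M06-2X/6-31G(d) and at ωB97X-D/def2-SVP are single points on those geometries. So you have two open questions. How high is the barrier at each of the three levels? And where does the product stand against the reactant at each of them?

One convention before the numbers: energies are given in electronic energy at B3LYP-D3(BJ)/def2-SVP in the gas phase and a barrier is counted from the reactant at its lowest located minimum, unless something else is named. Take the shifts in turn, beginning with the change of level that comes with the other basis set. In the calculation, with B3LYP-D3(BJ)/def2-SVP as the reference, M06-2X/6-31G(d)//B3LYP-D3(BJ)/def2-SVP gives a barrier, counted from the reactant at its lowest located minimum, that is 2.3 kcal/mol higher, in electronic energy in the gas phase. And the remaining level? Here, with B3LYP-D3(BJ)/def2-SVP as the reference, ωB97X-D/def2-SVP//B3LYP-D3(BJ)/def2-SVP moves the barrier, counted from the reactant at its lowest located minimum, by no more than 0.7 kcal/mol, in electronic energy in the gas phase: the two values count as about the same.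

Now for the barriers themselves, in the same order of levels. As computed, the barrier in electronic energy above the reactant at its lowest located minimum in the gas phase, always with the saddle point and the minima on both sides as optimised at B3LYP-D3(BJ)/def2-SVP, comes to 40.9 kcal/mol at B3LYP-D3(BJ)/def2-SVP, 43.2 kcal/mol at M06-2X/6-31G(d) and 41.6 kcal/mol at ωB97X-D/def2-SVP.

What about the two ends of the path? The calculation gives a reaction energy of 7.7 kcal/mol between the reactant and the product, each at its lowest located minimum, in electronic energy at B3LYP-D3(BJ)/def2-SVP in the gas phase. Beside it stands a reaction energy of 6.3 kcal/mol between the reactant and the product, each at its lowest located minimum, in electronic energy at M06-2X/6-31G(d)//B3LYP-D3(BJ)/def2-SVP in the gas phase. The third entry is a reaction energy of 6.5 kcal/mol between the reactant and the product, each at its lowest located minimum, in electronic energy at ωB97X-D/def2-SVP//B3LYP-D3(BJ)/def2-SVP in the gas phase.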